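How does this ring give off carbon monoxide, and what barrier belongs to the step?

Start from the drawing: `C[N:4]1[C:8](=[O:9])[C:5](=O)[CH:2]=[C:1]1c1c(F)c(F)c(F)c(F)c1F>>C/[N:4]=[C:1](\c1c(F)c(F)c(F)c(F)c1F)[CH:2]=[C:5]=O.[C-:8]#[O+:9]`. As drawn, from left to right, this step is a loss of carbon monoxide from a pyrrole-2,3-dione to an imidoylketene.

Take the groups around the reacting atoms in turn. The reactant is a five-membered ring of one nitrogen and four carbons. N4 bears a methyl group and is bonded to two ring carbons, C8 and C1. C8 is a carbonyl carbon, and O9 is its oxygen. C1 bears a pentafluorophenyl group. C8 is also bonded to C5, a second carbonyl carbon, whose oxygen stands outside the ring as well. The two carbonyl groups are therefore neighbours in the ring, and the nitrogen is attached directly to one of them. C5 is bonded to C2, which carries the ring's one hydrogen, and C2 is joined to C1 by a carbon-carbon double bond.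

Now look at C8, which has three bonds to its neighbours. Two of them are ring bonds, and those are the two that break: N4-C8 and C8-C5. That opens the ring and frees C8 with O9 as carbon monoxide, drawn with a negative charge on C8 and a positive charge on O9. C8-O9 rises to a triple bond.

The open chain runs from N4 through C1 and C2 to C5. N4-C1 rises to a double bond, with the methyl group still on N4 and the pentafluorophenyl group still on C1. C2-C1 drops to a single bond. C5-C2 rises to a double bond, and C5 keeps its oxygen as the end of a ketene unit.

Counted from the reactant at its lowest located minimum: electronic energies, gas phase, geometries from B3LYP-D3(BJ)/def2-SVP throughout. From B3LYP-D3(BJ)/def2-SVP to ωB97M-V/def2-TZVP this step's barrier goes from 43.7 kcal/mol to 42.0 kcal/mol: by -1.7 kcal/mol. In its class, 84 steps computed alike, the same change comes to -2.6 kcal/mol in the median and to between -3.9 kcal/mol and -1.6 kcal/mol in eight of ten: this step lies inside that span. What to allow for on a next step of this class computed alike: 1.3 kcal/mol around the barrier at B3LYP-D3(BJ)/def2-SVP with the class's median added, as in eight of ten or more of these steps. For this step the sum is 41.1 kcal/mol and the barrier at ωB97M-V/def2-TZVP 42.0 kcal/mol: 0.9 kcal/mol apart, within the allowance.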